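The reaction as drawn is `c1cc(-c2nc3c(nccc3[nH]2)N2CC[N:5](CC3CC3)CCC2)cc(c1F)F.C(=C)[CH2:1][Br:2]>>C=C[CH2:1][N@+:5]1(CC2CC2)CCCN(c2nccc3[nH]c(-c4ccc(F)c(F)c4)nc23)CC1.[Br-:2]`. The substrate holds a seven-membered ring with two nitrogen atoms. One of them, N5, carries a cyclopropylmethyl group and two ring methylene carbons; the other ring nitrogen is bonded to a fused bicyclic ring system that bears a difluorophenyl group. In the allyl bromide, C1 carries the bromine, two hydrogens and a vinyl group. In the product N5 has four carbon neighbours and a formal positive charge, and bromide stands apart as an anion. So N5-C1 forms and C1-Br2 breaks. As drawn, the step is a displacement of halide from an alkyl halide by a tertiary amine. How high is the barrier of this step? Is that height one number, or does it change with the kind of energy and with the place from which it is counted? In what comes next, barriers count from the separated molecules, as gas-phase electronic energy, unless said otherwise. Both geometries and energies rest on a neural network potential, OrbMol v2. The saddle point of the step has a barrier that comes to 22.5 kcal/mol in electronic energy above the isolated molecules. Free energy comes next, with the low modes treated after Grimme. That treatment places each vibration between an oscillator and a free rotor, and the softer the vibration, the closer to the rotor. The barrier counted from the separate molecules climbs by 13.9 kcal/mol as free energy (low modes after Grimme, 1 atm and 298 K) takes the place of electronic energy. The saddle point then has a barrier that comes to 36.4 kcal/mol in free energy above the isolated molecules. From where is the barrier counted? Two zeros stand side by side for the two partners. From the complex of the two partners the electronic barrier is 5.9 kcal/mol higher than from the separated molecules. On that count the saddle point has a barrier that comes to 28.4 kcal/mol in electronic energy above the partners' complex. Beside it stands a barrier that comes to 30.0 kcal/mol in free energy above the partners' complex. The path was traced from one starting conformer. The potential was fitted to ωB97M-V in def2-TZVPD.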